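How high is the barrier of the step below, and what exactly does that number count?

The step as drawn is `O=[C:5]1[CH2:8][CH:1]=[C:9](C2CC2)[C@H:2](c2ccccc2)[O:3]1>>O=[C:5]=[O:3].c1ccc(/[CH:2]=[C:9](\C2CC2)[CH:1]=[CH2:8])cc1`. The reactant holds a six-membered ring. In that ring, C2 carries the phenyl group and is bonded to O3 and to C9. C9 carries the cyclopropyl group and a double bond to C1. C8 is a methylene carbon between C1 and the carbonyl carbon C5.

As drawn, from left to right, this step is a retro-hetero-Diels-Alder loss of carbon dioxide from a 3,6-dihydro-2-pyranone to a diene.

From the structures, C8-C5 breaks and C2-O3 breaks. C8-C1 rises to a double bond, C9-C2 rises to a double bond, O3-C5 rises to a double bond, and C1-C9 drops to a single bond.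

How high does the saddle point between these structures lie? In which kind of energy is that height given, and from which minimum is it counted?

Barriers are counted from the reactant at its lowest located minimum; unless something else is named they are given in electronic energy, in the gas phase, at ωB97M-V/def2-TZVP//B3LYP-D3(BJ)/def2-SVP. The calculation places the step at a barrier in electronic energy above the reactant at its lowest located minimum at ωB97M-V/def2-TZVP//B3LYP-D3(BJ)/def2-SVP in the gas phase that comes to 41.5 kcal/mol.

Zero-point energy is the vibrational energy that a molecule keeps even in its lowest vibrational state. With this term included, the step has a barrier in electronic energy with zero-point energy above the reactant at its lowest located minimum at ωB97M-V/def2-TZVP//B3LYP-D3(BJ)/def2-SVP in the gas phase that comes to 39.3 kcal/mol. The next kind of energy brings a barrier in enthalpy above the reactant at its lowest located minimum at ωB97M-V/def2-TZVP//B3LYP-D3(BJ)/def2-SVP in the gas phase that comes to 39.4 kcal/mol. Then comes a barrier in free energy (harmonic, 1 atm) above the reactant at its lowest located minimum at ωB97M-V/def2-TZVP//B3LYP-D3(BJ)/def2-SVP in the gas phase that comes to 39.8 kcal/mol. A separate treatment of the low modes gives a barrier in free energy (low modes after Grimme, 1 atm) above the reactant at its lowest located minimum at ωB97M-V/def2-TZVP//B3LYP-D3(BJ)/def2-SVP in the gas phase that comes to 39.4 kcal/mol.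

What does the standard state do? The harmonic treatment gives a barrier in free energy (harmonic, 1 M) above the reactant at its lowest located minimum at ωB97M-V/def2-TZVP//B3LYP-D3(BJ)/def2-SVP in the gas phase that comes to 39.8 kcal/mol. The treatment of the low modes gives a barrier in free energy (low modes after Grimme, 1 M) above the reactant at its lowest located minimum at ωB97M-V/def2-TZVP//B3LYP-D3(BJ)/def2-SVP in the gas phase that comes to 39.4 kcal/mol.

From which point is the count made? One molecule enters the step, and two starting points are on offer: its lowest minimum and the end of the path on the side of the reactant. The second start gives a barrier in electronic energy above the minimum at the reactant end of the path at ωB97M-V/def2-TZVP//B3LYP-D3(BJ)/def2-SVP in the gas phase that comes to 41.5 kcal/mol.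

Where does the step lead? Two molecules leave it: carbon dioxide and the diene `C=C/C(=C/c1ccccc1)C1CC1`.

The calculation finds a reaction energy in electronic energy between the minima at the two ends of the path at B3LYP-D3(BJ)/def2-SVP in the gas phase that comes to -2.4 kcal/mol.

The step ends with a reaction energy in electronic energy between the minima at the two ends of the path at ωB97M-V/def2-TZVP//B3LYP-D3(BJ)/def2-SVP in the gas phase that comes to 0.4 kcal/mol.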